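The bonds to make and break, labels from `C[C@:7]1(c2ccc(Br)cc2)[CH:1]=[CH:8][CH2:5]1>>C/[C:7](c1ccc(Br)cc1)=[CH:1]/[CH:8]=[CH2:5]`, are C7-C5, C7-C1, C8-C5 and C1-C8. As drawn, from left to right, this step is an electrocyclic ring opening of a cyclobutene. Reactant side: a four-membered carbon ring, running C7, C1, C8, C5 and closed by C5 back to C7, with C1-C8 as its one double bond. C7 carries no hydrogen. Its four neighbours are C1, C5, a methyl group and a phenyl ring with bromine para to C7. All four differ, and C7 is drawn as a stereocentre. C1 and C8 are the alkene carbons, with one hydrogen each. C5 is the ring's methylene, bonded to C8 and C7. Now the changes. The single bond that breaks is C7-C5, and the ring opens there. C7-C1 rises to a double bond, C8-C5 rises to a double bond, and C1-C8 drops to a single bond. Bookkeeping: no hydrogen moves, the bromine stays on its phenyl ring, and the methyl group and that ring stay on C7. New in the product: an open chain of four carbons, a diene with its double bonds at C7-C1 and C8-C5. C7 now bears the methyl group and the bromophenyl ring on a double bond, and its stereocentre is gone; C5 is a methylene end. As drawn, the methyl group and C8 stand on opposite sides of C7-C1, with the bromophenyl ring on the side of C8. The geometries come from B3LYP-D3(BJ)/def2-SVP; the barriers, electronic energies in the gas phase, count from the reactant at its lowest located minimum. At B3LYP-D3(BJ)/def2-SVP this step's barrier is 33.0 kcal/mol, at ωB97M-V/def2-TZVP 37.6 kcal/mol: a move by +4.6 kcal/mol. Its class, 208 steps computed alike, has a median of +3.4 kcal/mol for that change, with eight of ten from +1.7 kcal/mol to +4.7 kcal/mol: this step lies inside that span. For a next step of this class computed alike: add the class's median to the barrier at B3LYP-D3(BJ)/def2-SVP and allow for 1.7 kcal/mol: so near the sum came to the barrier at ωB97M-V/def2-TZVP in eight of ten or more of these steps. For this step the sum is 36.4 kcal/mol and the barrier at ωB97M-V/def2-TZVP 37.6 kcal/mol: 1.2 kcal/mol apart, within the allowance.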